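What sits on and next to the reacting atoms of `FC(F)(F)/[C:5]([CH:8]=[CH2:3])=[CH:9]/[CH:4]=[CH:7]\[CH3:11]`? The hydrogen H11 stands on C11, the methyl carbon at one end of the chain, and C11 is bonded to C7. C7 carries a double bond to C4, C4 is joined to C9, and C9 carries a double bond to C5. C5 bears the trifluoromethyl group and the vinyl group, whose carbons are C8 and C3, with C3 as the methylene end.

Where can H11 go? Two paths start from this one structure, and on both of them H11-C11 breaks. On the one-seven hydrogen shift to EZ-alkenes path, `FC(F)(F)/[C:5]([CH:8]=[CH2:3])=[CH:9]/[CH:4]=[CH:7]\[CH3:11]>>FC(F)(F)[C:5](=[CH:8]/[CH3:3])/[CH:9]=[CH:4]\[CH:7]=[CH2:11]`, the new bond H11-C3 forms at the methylene end of the vinyl group. On the one-five hydrogen shift to Z-alkene path, `C=C/[C:5](C(F)(F)F)=[CH:9]\[CH:4]=[CH:7]/[CH3:11]>>C=C[C@@H:5](C(F)(F)F)/[CH:9]=[CH:4]\[CH:7]=[CH2:11]`, the new bond H11-C5 forms at the carbon that bears the trifluoromethyl group.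

What happens to the carbon chain? On both paths C11-C7 rises to a double bond, C4-C9 rises to a double bond, C7-C4 drops to a single bond and C9-C5 drops to a single bond. On the one-seven path C5-C8 also rises to a double bond and C8-C3 drops to a single bond. The product of that path is `[CH2:11]=[CH:7]/[CH:4]=[CH:9]\[C:5](=[CH:8]/[CH3:3])C(F)(F)F`. The product of the one-five path is `[CH2:11]=[CH:7]/[CH:4]=[CH:9]\[C@@H:5](C=C)C(F)(F)F`, where C5 carries the former H11 and the vinyl group stays as drawn.

Which path should have the lower barrier? The forecaster reasoned that the one-five shift would need a compact cyclic array, with H11 bridging two carbons held apart by a rigid framework. The one-seven shift should run through a larger array coiled like a helix, with the hydrogen passing from one face to the other. On the one-five path the trifluoromethyl group should stand right at the receiving carbon and give the migrating hydrogen little help; on the one-seven path it would be a spectator. The forecaster expected that the one-seven path would have the lower barrier, and it guessed a figure for the gap.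

The level is ωB97M-V/def2-TZVP//B3LYP-D3(BJ)/def2-SVP in the gas phase and the energies are given in electronic energy, unless something else is named; a barrier is counted from the reactant at its lowest located minimum. The blind forecast that the one-seven hydrogen shift to EZ-alkenes path would have the lower barrier holds: the barrier in electronic energy above the reactant at its lowest located minimum at ωB97M-V/def2-TZVP//B3LYP-D3(BJ)/def2-SVP in the gas phase on the one-seven hydrogen shift to EZ-alkenes path, 27.8 kcal/mol, is lower than that on the one-five hydrogen shift to Z-alkene path, 41.3 kcal/mol. As for the size of the separation, the blind forecast of 9.0 kcal/mol for the gap by which the one-seven hydrogen shift to EZ-alkenes path would lie below the other, both barriers taken in electronic energy above the reactant at its lowest located minimum at ωB97M-V/def2-TZVP//B3LYP-D3(BJ)/def2-SVP in the gas phase, came out 4.5 kcal/mol too small.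

What do the two saddle points look like? Bond orders are Wiberg bond orders in the IAO basis, at B3LYP-D3(BJ)/def2-SVP. The saddle point of the one-seven path shows 1.38 Å for H11-C3 and 1.36 Å for H11-C11 at the transition state of the one-seven hydrogen shift to EZ-alkenes path. H11-C11 and H11-C3 are about equally far along at the transition state of the one-seven hydrogen shift to EZ-alkenes path. The saddle point of the one-five path shows 1.47 Å for H11-C5 and 1.41 Å for H11-C11 at the transition state of the one-five hydrogen shift to Z-alkene path. H11-C11 and H11-C5 are about equally far along at the transition state of the one-five hydrogen shift to Z-alkene path. Along the two reaction coordinates, the transition state is central in both paths.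

How far apart do the two barriers stand? The barrier in electronic energy above the reactant at its lowest located minimum at ωB97M-V/def2-TZVP//B3LYP-D3(BJ)/def2-SVP in the gas phase of the one-five hydrogen shift to Z-alkene path lies 13.5 kcal/mol above that of the one-seven hydrogen shift to EZ-alkenes path. In the calculation, the one-seven hydrogen shift to EZ-alkenes path is favoured over the one-five hydrogen shift to Z-alkene path, of the paths computed.

Where do the two transition states differ? H11-C11 at the transition state of the one-five hydrogen shift to Z-alkene path, 1.41 Å, is longer than that bond at the transition state of the one-seven hydrogen shift to EZ-alkenes path, 1.36 Å. Within the one-five saddle point, H11-C5 at the transition state of the one-five hydrogen shift to Z-alkene path, 1.47 Å, is longer than H11-C11, 1.41 Å. At the other saddle point, H11-C3 at the transition state of the one-seven hydrogen shift to EZ-alkenes path, 1.38 Å, and H11-C11, 1.36 Å, are about the same. The two paths are about the same in the mean share of their change in bond order that the two forming and breaking bonds have made and the synchronicity, all at the transition state.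

How do the products stand against the reactant? The reaction energy in electronic energy between the separate, relaxed molecules of the two sides at ωB97M-V/def2-TZVP//B3LYP-D3(BJ)/def2-SVP in the gas phase on the one-five hydrogen shift to Z-alkene path, 3.9 kcal/mol, is higher than that on the one-seven hydrogen shift to EZ-alkenes path, -0.8 kcal/mol.

What do the barriers look like from the calculation that supplied the geometries? The barrier in electronic energy above the reactant at its lowest located minimum at B3LYP-D3(BJ)/def2-SVP in the gas phase on the one-seven hydrogen shift to EZ-alkenes path, 22.2 kcal/mol, is lower than that on the one-five hydrogen shift to Z-alkene path, 39.9 kcal/mol.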